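Start with the diazo compound, `CN(C)C(=O)[CH:6]=[N+:1]=[N-:2]`. You can see a dimethylamide group on C6, the carbon that will gain a bond, and N2 at the other end of the chain, the second atom due for a new bond. Now the alkyne, `FC(F)(F)OC[C:8]#[CH:4]`: C4 carries a hydrogen, and C8 carries a methylene, with a trifluoromethoxy group on that methylene. What do the two make together? Here is the reaction as drawn: `CN(C)C(=O)[CH:6]=[N+:1]=[N-:2].FC(F)(F)OC[C:8]#[CH:4]>>CN(C)C(=O)[C@H:6]1[N:1]=[N:2][CH:4]=[C:8]1COC(F)(F)F`. C6-C8 forms and N2-C4 forms, and a five-membered ring closes. C6-N1 drops to a single bond, and the triple bond C8-C4 becomes a double bond.

What do we change? Only the alkyne: in the second member it is `FC(F)C[C:8]#[CH:4]`, and a difluoromethyl group stands where the trifluoromethoxy group stood. Where does that change sit? The methylene stands next to C8, and the varied group stands one atom beyond it, on neither reacting carbon.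

What would you expect from the structures alone? The forecaster reasoned that both fluorinated groups would pull electron density through the methylene. It argued that the trifluoromethoxy group would pull more strongly, and that the saturated carbon would damp either effect strongly. The forecaster concluded that the trifluoromethoxy member should have the marginally lower barrier, by a gap too small to count as a real separation.

Energies are given in electronic energy at ωB97M-V/def2-TZVP//B3LYP-D3(BJ)/def2-SVP in the gas phase and a barrier is counted from the separated molecules, unless something else is named. On the two barriers: the blind forecast that the two barriers would come out about the same does not hold: the barrier in electronic energy above the separated molecules at ωB97M-V/def2-TZVP//B3LYP-D3(BJ)/def2-SVP in the gas phase for the difluoromethyl member, 21.0 kcal/mol, is higher than that for the trifluoromethoxy member, 18.0 kcal/mol. As for the size of the gap, the blind forecast of 0.5 kcal/mol for the gap between the two barriers in electronic energy above the separated molecules at ωB97M-V/def2-TZVP//B3LYP-D3(BJ)/def2-SVP in the gas phase came out 2.5 kcal/mol too small. In the calculation, the barrier in electronic energy above the separated molecules at ωB97M-V/def2-TZVP//B3LYP-D3(BJ)/def2-SVP in the gas phase of the difluoromethyl member lies 3.0 kcal/mol above that of the trifluoromethoxy member.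

Now look inside each transition state. By bond order is meant the Wiberg bond order in the IAO basis, by charge the IAO charge, at B3LYP-D3(BJ)/def2-SVP. Take the new bonds one at a time: C6-C8, at the carbon beside the methylene, then N2-C4. C6-C8 and N2-C4 are about equally far along at the transition state of the trifluoromethoxy member, and at the transition state of the difluoromethyl member, C6-C8 and N2-C4 are about equally far along. Where on the path do you stand? The transition state is early in both members. Set the two members side by side and you find this: the two members are about the same in the share of its change in bond order that C6-C8 has made, the share of its change in bond order that N2-C4 has made, the charge on C6 and the charge on N2, all at the transition state.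

What sits on C8, the atom beside the methylene? The charge on C8 at the transition state of the difluoromethyl member, -0.05 e, is more positive than that at the transition state of the trifluoromethoxy member, -0.08 e. And on C4, the alkyne carbon that bears the hydrogen? The trifluoromethoxy member shows a charge of -0.22 e on C4 at the transition state of the trifluoromethoxy member, and the difluoromethyl member shows a charge of -0.24 e on C4 at the transition state of the difluoromethyl member.

Where does the step end? The trifluoromethoxy product is `CN(C)C(=O)[C@H]1N=NC=C1COC(F)(F)F`, and the difluoromethyl product is `CN(C)C(=O)[C@@H]1N=NC=C1CC(F)F`. The reaction energy in electronic energy between the separate, relaxed molecules of the two sides at ωB97M-V/def2-TZVP//B3LYP-D3(BJ)/def2-SVP in the gas phase for the trifluoromethoxy member, -54.5 kcal/mol, is lower than that for the difluoromethyl member, -52.9 kcal/mol.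

And how far does the effect hang on the method? The barrier in electronic energy above the separated molecules at B3LYP-D3(BJ)/def2-SVP in the gas phase for the difluoromethyl member, 14.0 kcal/mol, is higher than that for the trifluoromethoxy member, 11.1 kcal/mol.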